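`O=[C:5]1[CH:6]=[CH:8][C@@H:7]1C(F)(F)F>>O=[C:5]=[CH:6]/[CH:8]=[CH:7]/C(F)(F)F`

`O=[C:5]1[CH:6]=[CH:8][C@H:7]1c1cccnc1>>O=[C:5]=[CH:6]/[CH:8]=[CH:7]/c1cccnc1`

One class holds both reactions shown: taken from left to right as drawn, either one is an electrocyclic ring opening of a cyclobutenone to a vinylketene.

In the trifluoromethyl member and the 3-pyridyl member alike, a single molecule stands on each side of the arrow. On the left-hand side it is a four-membered carbon ring that runs C5, C6, C8, C7, with the carbonyl oxygen on C5, a ring double bond between C6 and C8, and a hydrogen and the varied group on C7. On the right-hand side it is an open chain that runs from the oxygen through C5, C6 and C8 to C7. In both reactions C5-C7 breaks, and the ring opens there. C5-C6 rises to a double bond, C8-C7 rises to a double bond, and C6-C8 drops to a single bond. The one group changed is the group on C7: a trifluoromethyl group, joined through its carbon, in the trifluoromethyl member, and a 3-pyridyl group, joined through a carbon of its six-membered ring with one nitrogen, in the 3-pyridyl member. On the left-hand side the group sits on the ring atom at which C5-C7 ends. On the right-hand side it sits on the chain end, C7, on the double bond to C8. On each side it stands on an atom whose bonds change.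

The level B3LYP-D3(BJ)/def2-SVP and the gas phase are common to the four reaction energies; reaction energies are ranked with their signs, the more negative being the lower, and not ranked at 1.0 kcal/mol or less apart; a reaction energy is, for both members, the difference between the reactant and the product, each at its lowest located minimum, left-hand side subtracted from right-hand side; the structures of reactants and products were optimised once, at B3LYP-D3(BJ)/def2-SVP, and their harmonic frequencies come from that level too; each free energy is that of ideal gases at 1 atm and 298.15 K.

In electronic energy, -7.7 kcal/mol is computed as the reaction energy of the trifluoromethyl member, -10.8 kcal/mol as that of the 3-pyridyl member; the difference comes to 3.1 kcal/mol, and the lower value belongs to the 3-pyridyl member.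

The trifluoromethyl member's reaction energy in free energy amounts to -9.6 kcal/mol, the 3-pyridyl member's to -12.2 kcal/mol; the two differ by 2.6 kcal/mol, with the 3-pyridyl member the lower.

Subtracting the trifluoromethyl member's reaction energy from the 3-pyridyl member's gives the energy of a formal exchange: the 3-pyridyl member's reaction forwards, the trifluoromethyl member's backwards.

From electronic energy to free energy, -1.9 kcal/mol is the shift of the trifluoromethyl member's reaction energy and -1.4 kcal/mol that of the 3-pyridyl member's; that takes the difference from -3.1 kcal/mol to -2.6 kcal/mol: a change of 0.5 kcal/mol.

Within the class (275 counted pairs from 256 reactions), 0.5 kcal/mol is the median size of a difference's change, 2.0 kcal/mol that of a reaction energy's shift; in eight pairs out of ten the change is 1.0 kcal/mol or less; a lower member is named in electronic energy in 198 pairs; in free energy that member stays lower in 188, gives way in none, and the call is too close in 10; this pair was itself counted.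

For a pair of the class that was not counted, carry the difference in electronic energy over unchanged; eight times out of ten the difference in free energy lies within 1.0 kcal/mol of that; the ranking is kept in 188 of 198 ranked pairs; for a single reaction energy the median shift is 2.0 kcal/mol, two times the difference's 0.5 kcal/mol or more; whether the harmonic treatment is right in itself, these counts do not say.

The rule, applied to this pair, misses by 0.5 kcal/mol, within the 1.0 kcal/mol allowed; the ranking is the same both times: the 3-pyridyl member lies lower in electronic energy and in free energy.

How often such an estimate holds was counted on some computed cases of the class; for further cases it may hold less often.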